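`C[C:9]1=[N:6][CH:8]=[C:1](C)C(=O)C1`

The bonds to make and to reorder lie among C9, C1, C8 and N6 of `C[C:9]1=[N:6][CH:8]=[C:1](C)C(=O)C1>>C[C:9]12CC(=O)[C:1]1(C)[CH:8]=[N:6]2`. The bonds that change in this step: a carbon-carbon bond forms, a carbon-nitrogen single bond becomes a double bond, a carbon-carbon double bond becomes a single bond and a carbon-nitrogen double bond becomes a single bond; the members of its class, steps that start from one molecule, drawn from a public data set and recomputed here, share this pattern. Membership goes by the changing bonds and by which of them share an atom, not by what else the molecule bears; the largest member has 10 non-hydrogen atoms.

The starting molecule is a six-membered ring of five carbons and one nitrogen. Going round it, C9 is double-bonded to N6, N6 is single-bonded to C8, C8 is double-bonded to C1, C1 is joined to a ketone carbon, and that carbon is tied through a methylene group back to C9. C9 and C1 each carry a methyl group, C8 carries one hydrogen, and N6 carries none. C9 and C1 are the two ends of the run of double, single and double bonds, with N6 and C8 between them on one side of the ring and the methylene group and ketone carbon on the other. The new bond C9-C1 forms between those two ends. C1-C8 drops to a single bond, C8-N6 rises to a double bond, and C9-N6 drops to a single bond. What is new in the product is a pair of four-membered rings sharing the new bond C9-C1: one ring holds N6 and C8, the other the methylene group and the ketone carbon. C9 and C1 now each bear four single bonds.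

Barriers from the minimum at the reactant end of the path, in electronic energy, in the gas phase, on geometries optimised at B3LYP-D3(BJ)/def2-SVP. Between B3LYP-D3(BJ)/def2-SVP and ωB97M-V/def2-TZVP this step's barrier moves by -2.5 kcal/mol: from 56.7 kcal/mol to 54.2 kcal/mol. Eight of ten of the 289 steps of its class computed alike show a move between -3.4 kcal/mol and +0.7 kcal/mol, with a median of -0.8 kcal/mol: this step lies inside that span. A median move of -0.8 kcal/mol is less than the scatter around it: the allowance counts for more than the median; what carries over to a next step computed alike is the barrier at B3LYP-D3(BJ)/def2-SVP plus the class's median, with an allowance of 2.6 kcal/mol, as an estimate of the barrier at ωB97M-V/def2-TZVP: the sum lay that near in eight of ten or more of the steps counted. This step's own two misses: 2.5 kcal/mol with nothing added, 1.7 kcal/mol with the median added (55.9 kcal/mol against 54.2 kcal/mol); the second is within the allowance. This step is one of the 289 steps counted.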